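Exam question: for the step `C[N+:2](C)([CH2:7][CH3:8])[CH-:9][c:6]1cccc(Cl)c1>>[CH2:8]=[CH2:7].C[N:2](C)[CH2:9][c:6]1cccc(Cl)c1`, which bonds change, where does the transition state lie, how high is the barrier, and do the bonds change together or one after the other?

Read the structures first. The reactant is `[CH3:8][CH2:7][N+:2](C)(C)[CH-:9][c:6]1cccc(Cl)c1`. N2 bears the formal positive charge and carries four carbon groups: two methyl groups, the ethyl chain through C7, and C9. C9 bears the formal negative charge, stands directly next to N2, keeps one hydrogen of its own as drawn, and is joined to C6 of a benzene ring with a chlorine meta to C6. The ethyl chain runs from C7, the methylene carbon on N2, to C8, its methyl end, and H8 is one of the three hydrogens on C8. On the right-hand side stand two molecules, `[CH2:8]=[CH2:7]` and `C[N:2](C)[CH2:9][c:6]1cccc(Cl)c1`. The alkene holds C7 and C8, and C8-C7 rises to a double bond. The amine holds N2, neutral now, with its two methyl groups and C9, and C9 carries the former H8. One bond forms and two break: H8-C9 forms, H8-C8 breaks, C7-N2 breaks. As drawn, from left to right, this step is an alpha',beta elimination of a free ammonium ylide over five centres, the ylide carbon taking the beta hydrogen, giving an alkene and a tertiary amine.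

Now the path itself. What follows is electronic energy at B3LYP-D3(BJ)/def2-SVP in the gas phase wherever nothing else is named, with each barrier counted from the minimum at the reactant end of the path. Bond orders are Wiberg bond orders in the IAO basis. The atoms to watch are H8 with its two carbons, C8 and C9, and the pair C7 and N2. 50% into the stretch of the path in which the bonds change, the electronic energy at B3LYP-D3(BJ)/def2-SVP in the gas phase stands at 9.6 kcal/mol above the minimum at the reactant end of the path; H8-C9 is 1.78 Å long (bond order 0.18), H8-C8 is 1.18 Å long (0.74), C7-N2 is 2.20 Å long (0.36).

Where does the transition state lie? The transition state lies at 55% of the stretch of the path in which the bonds change. How far have the bond changes come there? Judged by how far the bond changes have come at the transition state, 41% on average (under 40% early, over 60% late), the transition state is central; the per cent of the stretch says where it lies on the way, which is another measure.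

How high is the barrier? The climb comes out as a barrier in electronic energy above the minimum at the reactant end of the path at B3LYP-D3(BJ)/def2-SVP in the gas phase that comes to 9.8 kcal/mol. Beside that figure stands a barrier in electronic energy above the minimum at the reactant end of the path at ωB97M-V/def2-TZVP//B3LYP-D3(BJ)/def2-SVP in the gas phase that comes to 19.7 kcal/mol.

Do H8-C8 and H8-C9 change together, and where does C7-N2 stand relative to them? Along the path H8-C8 and H8-C9 change together, and along the path C7-N2 changes before H8-C8. What are the positions of the three bonds along the stretch? C7-N2 is half changed at 37% of the stretch of the path in which the bonds change. For H8, H8-C8 is half changed at 62% of that stretch, and H8-C9 is half changed at 63% of that stretch. The path runs in one stage.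

Turn now to H8, C9 and the pair C7 and N2. 98% into the stretch of the path in which the bonds change, the electronic energy at B3LYP-D3(BJ)/def2-SVP in the gas phase stands at 15.4 kcal/mol below the minimum at the reactant end of the path; H8-C9 is 1.11 Å long (bond order 0.88), H8-C8 is 2.13 Å long (0.03), C7-N2 is 2.48 Å long (0.07). The point at 98% of that stretch is not the path's end: its energy stands 14.6 kcal/mol above the minimum at the product end of the path. The whole step comes to a reaction energy of -30.0 kcal/mol in electronic energy between the minima at the two ends of the path at B3LYP-D3(BJ)/def2-SVP in the gas phase.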